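Student: In `C/[C:7](N[C:6](=O)[O:5]N)=[N:1]/N>>C[C@:7]1([N:1](N)[O:5]N)N[C:6]1=O`, which bond moves when, and how high is the climb?

Let us begin with what the drawing shows. In the reactant `C/[C:7](=[N:1]/N)N[C:6](=O)[O:5]N`, C7 carries a methyl group, a double bond to N1 and a single bond to the ring-to-be nitrogen. N1 bears an amino group. C6 is a carbonyl carbon, bonded to that same linking nitrogen and to O5, and O5 carries an amino group of its own. In the product `C[C@:7]1([N:1](N)[O:5]N)N[C:6]1=O`, C6, C7 and the nitrogen between them make a three-membered ring. To get there, C6-C7 forms, O5-N1 forms, C6-O5 breaks, and C7-N1 drops to a single bond. The reacting atoms N1, C7, C6 and O5 form a ring of four atoms at the transition state.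

What would one expect from the structures alone? The forecaster reasoned that the aminooxy oxygen could leave an acyl carbon readily, and that N1 with its lone pair should pick it up. It therefore expected C6-O5 to change before C6-C7, with the ring closure coming only afterwards. The forecaster pictured one barrier but two stages, an oxygen transfer and then the closure. The forecaster argued that trading a carbon-oxygen bond and a conjugated unit for a small ring and a nitrogen-oxygen bond should cost energy, so the transition state should be late. The forecaster thought that the four-centre array and the lack of any surrounding medium would make the barrier very high.

Now to the path itself, and two conventions are needed. For energies, the level is B3LYP-D3(BJ)/def2-SVP in the gas phase and the energies are given in electronic energy, unless something else is named; a barrier is counted from the minimum at the reactant end of the path. For the bonds, bond orders are Wiberg bond orders in the IAO basis.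

Where do the bonds pass their midpoints? For the ring-closing bond, C6-C7 is half changed at 18% of the stretch of the path in which the bonds change. For the bond to the leaving oxygen, C6-O5 is half changed at 43% of that stretch, and for its new attachment, O5-N1 is half changed at 56% of that stretch. Concerning the sequence, the blind forecast that C6-O5 would change before C6-C7 along the path does not hold: along the path C6-C7 changes before C6-O5.

Look next at the top of the path, at all three bonds at once. There, 48% into the stretch of the path in which the bonds change, the electronic energy at B3LYP-D3(BJ)/def2-SVP in the gas phase stands at 95.0 kcal/mol above the minimum at the reactant end of the path; C6-C7 is 1.49 Å long (bond order 0.84), O5-N1 is 2.06 Å long (0.36), C6-O5 is 1.81 Å long (0.42). The transition state lies at 48% of the stretch of the path in which the bonds change. On its position, the blind forecast that the transition state would be late holds: judged by how far the bond changes have come, the transition state is late.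

The height of the climb comes next. The path has a barrier of 95.0 kcal/mol in electronic energy above the minimum at the reactant end of the path at B3LYP-D3(BJ)/def2-SVP in the gas phase. A second treatment of the same geometries yields a barrier of 99.5 kcal/mol in electronic energy above the minimum at the reactant end of the path at ωB97M-V/def2-TZVP//B3LYP-D3(BJ)/def2-SVP in the gas phase. The blind forecast of 52.0 kcal/mol for the barrier in electronic energy above the minimum at the reactant end of the path at B3LYP-D3(BJ)/def2-SVP in the gas phase lies 43.0 kcal/mol under the calculated value.

Beyond the top, keep your eye on O5, on its distance to C6 and to N1. Near the product end, 99% into the stretch of the path in which the bonds change, the electronic energy at B3LYP-D3(BJ)/def2-SVP in the gas phase stands at 82.2 kcal/mol above the minimum at the reactant end of the path; C6-C7 is 1.46 Å long (bond order 0.90), O5-N1 is 1.63 Å long (0.75), C6-O5 is 2.38 Å long (0.05).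

What remains is the shape of the path as a whole: the blind forecast that the path would run in two stages does not hold: the path has a single stage.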